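Let us begin at the reactant end of the path, where both partners still carry every bond as drawn. You are looking at this step, with the reacting atoms labelled: `N#CC[N:9]=[N+:3]=[N-:2].Fc1c(F)c(F)c([C:8]#[CH:4])c(F)c1F>>N#CC[n:9]1[n:3][n:2][c:8](-c2c(F)c(F)c(F)c(F)c2F)[cH:4]1`. Take the left-hand partner, `N#CC[N:9]=[N+:3]=[N-:2]`. You can read a chain of three nitrogen atoms, N9, N3 and N2, off the drawing. N3 carries a formal positive charge and N2 a formal negative charge, and N9 is bonded to a methylene carbon that bears the cyano group. Now take the right-hand partner, `Fc1c(F)c(F)c([C:8]#[CH:4])c(F)c1F`. Its triple bond joins C8 to C4. C4 carries a hydrogen, and C8 carries a six-membered carbon ring with five fluorine atoms on it.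

As drawn, from left to right, this step is a 1,3-dipolar cycloaddition of an azide to an alkyne.

Compare that with the right-hand side, `N#CC[n:9]1[n:3][n:2][c:8](-c2c(F)c(F)c(F)c(F)c2F)[cH:4]1`. N9 is now bonded to C4 and N2 to C8, so a five-membered ring of N9, N3, N2, C8 and C4 has closed. Two bonds form, N9-C4 and N2-C8. The methylene carbon with its cyano group stays on N9, the fluorinated ring stays on C8, the hydrogen stays on C4, and the drawing shows no formal charges left.

So the drawings tell you which atoms end up joined. They leave open where the energy peaks and how far the bonds have come there, and for that you need the calculation. Two conventions before we go on. Throughout, energies are given in electronic energy at B3LYP-D3(BJ)/def2-SVP in the gas phase and a barrier is counted from the complex of the two partners, unless something else is named. Also, the bond orders are of Wiberg's kind, in the IAO basis and the charges are IAO charges.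

Where on the path does the transition state lie? The transition state comes at 29% of the stretch of the path in which the bonds change. Put your finger on N9, C4, N2 and C8 at that point. 29% into the stretch of the path in which the bonds change, the electronic energy at B3LYP-D3(BJ)/def2-SVP in the gas phase stands at 22.3 kcal/mol above the complex of the two partners; N9-C4 is 2.11 Å long (bond order 0.31), N2-C8 is 2.29 Å long (0.25).

How high is the barrier? The calculation finds a 22.3 kcal/mol barrier at B3LYP-D3(BJ)/def2-SVP in the gas phase, in electronic energy, above the complex of the two partners. Next to it stands a 25.0 kcal/mol barrier at ωB97M-V/def2-TZVP//B3LYP-D3(BJ)/def2-SVP in the gas phase, in electronic energy, above the complex of the two partners.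

How far have the bond changes come at this transition state? Judged by how far the bond changes have come at the transition state, 22% on average (under 40% early, over 60% late), the transition state is early; the per cent of the stretch says where it lies on the way, which is another measure. The path runs in one stage.

Now move on along the path and keep your eye on the same four atoms, N9, C4, N2 and C8. 98% into the stretch of the path in which the bonds change, the electronic energy at B3LYP-D3(BJ)/def2-SVP in the gas phase stands at 48.0 kcal/mol below the complex of the two partners; N9-C4 is 1.41 Å long (bond order 1.20), N2-C8 is 1.45 Å long (1.20). At 98% of that stretch the path is not yet at its end: the energy there lies 17.2 kcal/mol above the minimum at the product end of the path. The step shows a -65.2 kcal/mol reaction energy at B3LYP-D3(BJ)/def2-SVP in the gas phase, in electronic energy, between the minima at the two ends of the path.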